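The ester group and the cyanomethyl group sit on neighbouring ring carbons in the reactant of this step: `CO[C:3](=O)[C@@:7]1(C)[CH:9]=[CH:6][CH:2]=[C:1]1CC#N>>CO[C:3](=O)[C@@:1]1(CC#N)[C:7](C)=[CH:9][CH:6]=[CH:2]1`. As drawn, from left to right, this step is a [1,5]-sigmatropic shift of an acyl group around a cyclopentadiene ring.

The reactant has a five-membered carbon ring made of C7, C9, C6, C2 and C1. C7 is the one saturated ring carbon. It carries the methyl group and the ester group, the latter through its carbonyl carbon C3, and its two ring neighbours are C9 and C1. With four different groups on it, C7 is a stereocentre. C1 is an alkene carbon, double-bonded to C2, and it bears the cyanomethyl group, a methylene with the cyano group at its end. The second ring double bond joins C9 and C6. C2, C6 and C9 each carry one hydrogen. C3 keeps its carbonyl oxygen and its methoxy group throughout.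

The carbon that changes its place is C3: C3-C7 breaks and C3-C1 forms, and the ring carbons C7 and C1 stay bonded to each other. Four ring bonds change their order as drawn. C7-C9 rises to a double bond, and C2-C6 rises to a double bond. C1-C2 drops to a single bond, and C6-C9 drops to a single bond. The product is a cyclopentadiene too, with C1 as its saturated ring carbon, now bearing both the ester group and the cyanomethyl group, and with C7 as an alkene carbon that keeps its methyl group.

Counted from the reactant at its lowest located minimum: electronic energies, gas phase, geometries from B3LYP-D3(BJ)/def2-SVP throughout. The barrier of this step: 31.9 kcal/mol at B3LYP/def2-SVP; 31.1 kcal/mol at B3LYP-D3(BJ)/def2-SVP; the move, -0.8 kcal/mol. For that change the class's median is +0.4 kcal/mol over 136 steps computed alike; eight of ten lie between -0.3 kcal/mol and +1.2 kcal/mol; this step lies under the lower end of that span. Between B3LYP/def2-SVP and B3LYP-D3(BJ)/def2-SVP the class's median move is small, +0.4 kcal/mol: on a next step of this class computed alike it is the allowance that counts: 0.8 kcal/mol around the barrier at B3LYP/def2-SVP with the median added, as in eight of ten or more of these steps. For this step the sum did not come within the allowance: 32.3 kcal/mol, 1.2 kcal/mol from its barrier at B3LYP-D3(BJ)/def2-SVP; taken as it is, the barrier at B3LYP/def2-SVP misses that at B3LYP-D3(BJ)/def2-SVP by 0.8 kcal/mol; this step is itself among the 136 steps counted.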